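Which bonds have to change in this step, `N#Cc1ccc([C:5](=[O:7])[CH2:8][C:9](=[O:3])[O-:2])cc1>>N#Cc1ccc([C:5]([O-:7])=[CH2:8])cc1.[C:9](=[O:3])=[O:2]`, and how high is the climb?

Let us begin with what the drawing shows, because the groups tell you where to look. C8 is a methylene carbon with a neighbour on each side. On one side stands C5, the ketone carbon, which carries O7 and a benzene ring with a cyano group in the para position. On the other side stands C9, the carboxylate carbon, which carries O3 and O2, and the formal negative charge sits on O2.

As drawn, from left to right, this step is a loss of carbon dioxide from a beta-keto carboxylate.

Now compare the two sides of the arrow. One bond breaks as drawn, and that is C9-C8. C9 leaves with both of its oxygens as a separate molecule. In the remaining fragment, C8-C5 rises to a double bond and C5-O7 drops to a single bond, and the negative charge now stands on O7. On the departing side, O2-C9 rises to a double bond.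

From these structures alone, what should the step look like? The forecaster reasoned that the carbonyl at C5 should take up the electron pair left on C8 and pass the charge to O7. It reasoned that the cyano group should stabilise that charge through the ring and lower the barrier. The forecaster thought the transition state should be less well solvated than the carboxylate, which would raise the barrier. The forecaster pictured the carbon dioxide unit getting close to linear as the new anion forms. It expected the carbon-carbon distance to lie somewhat beyond a typical stretched single bond.

Let us turn to the calculation, and to the saddle point itself, which has a single imaginary frequency of 302i cm-1. The breaking bond starts with C9-C8 at 1.56 Å at the reactant end of the path. The optimised saddle point has C9-C8 at 2.46 Å at the transition state.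

The forecast of 2.05 Å for C9-C8 proved 0.41 Å too short.

How far has each bond come at that point? Here, by bond order is meant the Wiberg bond order in the IAO basis, by charge the IAO charge, at B3LYP-D3(BJ)/ma-def2-SVP (with p functions on hydrogen). C9-C8 has covered 82% of the way to its product bond order at the transition state, with C9-C8 with a bond order of 0.16. At the ketone end of the molecule the structure has C8-C5 with a bond order of 1.46 and C5-O7 with a bond order of 1.41. The departing unit has O2-C9 with a bond order of 1.84 and C9-O3 with a bond order of 1.83. The transition state is late, and the path runs in one stage.

That leaves the energies, your second question. Unless the sentence names something else, read every energy as free energy (low modes after Grimme, 1 M) at ωB97M-V/def2-TZVP on geometries from B3LYP-D3(BJ)/ma-def2-SVP (with p functions on hydrogen) in a conductor-like polarizable continuum model of water and every barrier as measured from the reactant at its lowest located minimum; the geometries were optimised in that medium too. The climb comes out as a 19.4 kcal/mol barrier above the reactant at its lowest located minimum, in free energy (low modes after Grimme, 1 M) at ωB97M-V/def2-TZVP//B3LYP-D3(BJ)/ma-def2-SVP (with p functions on hydrogen) in a conductor-like polarizable continuum model of water.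

The blind forecast of 23.0 kcal/mol for the barrier in free energy (low modes after Grimme, 1 M) above the reactant at its lowest located minimum at ωB97M-V/def2-TZVP//B3LYP-D3(BJ)/ma-def2-SVP (with p functions on hydrogen) in a conductor-like polarizable continuum model of water proved 3.6 kcal/mol too high.

And where does the step end? The calculation closes it with a reaction energy that comes to 10.2 kcal/mol between the separate, relaxed molecules of the two sides, in free energy (low modes after Grimme, 1 M) at ωB97M-V/def2-TZVP//B3LYP-D3(BJ)/ma-def2-SVP (with p functions on hydrogen) in a conductor-like polarizable continuum model of water.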